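A: Start with what the forecaster had. It saw the reactant `C[N:4]([C:7]#N)[C-:3]=[NH2+:2]`, the product `C/N=C(\N)C#N`, the bonds that change, the level and the medium. It saw no number of the calculation.

B: What do the drawings alone say?

A: N4 carries a methyl group, the cyano carbon C7 and C3. C3 bears a formal negative charge and is drawn with a double bond to the positively charged N2. In the product the cyano group sits on C3. N4-C7 breaks and C3-C7 forms. Both formal charges are gone in the product as drawn.

B: So the cyano group moves to the neighbouring atom. How did the forecaster picture the passage?

A: The forecaster pictured C7 bridging N4 and C3 in a three-centre arrangement. It reasoned that C3 has carbene character and should accept a migrating group readily. The forecaster thought the cyano group a good migrant because its pi system could interact with both centres at once.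

B: And the energetics?

A: The forecaster judged that the step would be strongly downhill because the charge separation disappears. From that it expected an early transition state, with N4-C7 stretched only a little and C3-C7 expected to be still long. The forecaster assumed a barrier in the range of carbene-type shifts, and it thought the loosening of a sigma bond would add something on top.

B: Then to the geometry. Where does the breaking bond begin?

A: The optimised reactant has an N4-C7 distance of 1.35 Å at the reactant end of the path. The saddle point shows an N4-C7 distance of 1.52 Å at the transition state. For this bond, the forecast of 1.58 Å for N4-C7 was 0.06 Å too long, which counts as a hit.

B: And the new bond?

A: The calculation finds a C3-C7 distance of 1.55 Å, against a C3-C7 distance of 1.46 Å at the product end of the path. The blind forecast of 2.00 Å for C3-C7 at the transition state was 0.45 Å too long.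

B: Is the ring as pictured?

A: C3, N4 and C7 form a three-membered ring at the saddle point, and the changing bond to N2 lies outside it. The structure has a single imaginary frequency of 446i cm-1. In that mode N4-C7 makes up 58% of the stretching of the two forming and breaking bonds in the imaginary mode.

B: How far have the two bonds come? Say what the measure is.

A: A note on the measure: bond orders are Wiberg bond orders in the IAO basis and charges are IAO charges, at B3LYP-D3(BJ)/def2-SVP. The computed structure has C3-C7 with a bond order of 0.74 at the transition state and N4-C7 with a bond order of 0.71. In terms of progress, C3-C7 stands at 72% of its change in bond order, while N4-C7 stands at 38% of its change in bond order.

B: And the mean of the two?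

A: On average the two forming and breaking bonds stand at 55% of their change in bond order. On the place of the saddle point along the path, the blind forecast that the transition state would be early does not hold: the saddle point is central.

B: Does anything happen in between, or is it one passage?

A: The path runs in one stage, and along the path C3-C7 changes before N4-C7.

B: What of the two flanking bonds to nitrogen?

A: They come out alike: C3-N2 with a bond order of 1.35 at the transition state and C3-N4 with a bond order of 1.35.

B: Does the charge on C3 move?

A: The analysis assigns -0.10 e on C3 at the reactant end of the path and 0.11 e on C3 at the transition state.

B: Now the energies. State the convention before you quote one.

A: Here energies are given in electronic energy at ωB97M-V/def2-TZVP//B3LYP-D3(BJ)/def2-SVP in the gas phase, unless something else is named, and a barrier is counted from the minimum at the reactant end of the path. The end points are separated by a reaction energy of -29.3 kcal/mol in electronic energy between the minima at the two ends of the path at ωB97M-V/def2-TZVP//B3LYP-D3(BJ)/def2-SVP in the gas phase.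

B: And the height of the saddle point?

A: The migration has a barrier of 42.7 kcal/mol in electronic energy above the minimum at the reactant end of the path at ωB97M-V/def2-TZVP//B3LYP-D3(BJ)/def2-SVP in the gas phase. As to that height, the blind forecast of 14.0 kcal/mol for the barrier in electronic energy above the minimum at the reactant end of the path at ωB97M-V/def2-TZVP//B3LYP-D3(BJ)/def2-SVP in the gas phase was 28.7 kcal/mol too low.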